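Start with what sits on each reacting atom, as drawn. The first partner is `Brc1ccc(/[CH:4]=[S+:2]/[O-:5])cc1`. C4 carries one hydrogen and a bromophenyl ring, and it is double-bonded to S2, which holds a formal plus charge. O5 hangs on sulfur and holds a formal minus charge. The second partner is `FC(F)(F)[C:8]#[CH:3]`, a terminal alkyne. C8 carries the trifluoromethyl group, and C3 carries only a hydrogen.

C4 and O5 are the two ends that must bond to the alkyne, and there are two ways of doing that. One way is `Brc1ccc(/[CH:4]=[S+:2]/[O-:5])cc1.FC(F)(F)[C:8]#[CH:3]>>FC(F)(F)[C:8]1=[CH:3][C@@H:4](c2ccc(Br)cc2)[S:2][O:5]1`, the substituted carbon at oxygen path. Here C4-C3 forms and O5-C8 forms. The trifluoromethyl group ends up on the ring carbon bonded to O5, as in `FC(F)(F)C1=C[C@@H](c2ccc(Br)cc2)SO1`. The other way is `Brc1ccc(/[CH:4]=[S+:2]/[O-:5])cc1.FC(F)(F)[C:8]#[CH:3]>>FC(F)(F)[C:8]1=[CH:3][O:5][S:2][C@@H:4]1c1ccc(Br)cc1`, the substituted carbon at carbon path. Here C4-C8 forms and O5-C3 forms. The trifluoromethyl group now ends up on the ring carbon bonded to C4, as in `FC(F)(F)[C:8]1=[CH:3][O:5][S:2][C@@H:4]1c1ccc(Br)cc1`. Either way the product is a five-membered ring of C4, S2, O5 and the two alkyne carbons. C4-S2 drops to a single bond on both paths. The triple bond of the alkyne ends up as the double bond of the ring.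

The forecaster reasoned that the alkyne would take electrons from the sulfur compound. It expected C3 to be the carbon best set up to accept them, because negative charge would then collect on C8 next to the three fluorines. It thought that C4 would be the softer, more nucleophilic end and that O5 would be the harder end. The forecaster argued that C4 should pair with C3 and that O5 should close onto C8. It reasoned that two substituted carbons would press against each other if C4 met C8. The forecaster expected a definite gap between the two barriers. The forecaster expected that the substituted carbon at oxygen path would have the lower barrier.

What follows is electronic energy at ωB97M-V/def2-TZVP on geometries from B3LYP-D3(BJ)/def2-SVP in the gas phase wherever nothing else is named, with each barrier counted from the separated molecules. The blind forecast that the substituted carbon at oxygen path would have the lower barrier does not hold: the barrier in electronic energy above the separated molecules at ωB97M-V/def2-TZVP//B3LYP-D3(BJ)/def2-SVP in the gas phase on the substituted carbon at oxygen path, 17.1 kcal/mol, is higher than that on the substituted carbon at carbon path, 14.5 kcal/mol. The blind forecast of 3.0 kcal/mol for the gap by which the substituted carbon at oxygen path would lie below the other, both barriers taken in electronic energy above the separated molecules at ωB97M-V/def2-TZVP//B3LYP-D3(BJ)/def2-SVP in the gas phase, came out 5.6 kcal/mol too large. The substituted carbon at carbon path is favoured over the substituted carbon at oxygen path, of the paths computed, and the barrier in electronic energy above the separated molecules at ωB97M-V/def2-TZVP//B3LYP-D3(BJ)/def2-SVP in the gas phase of the substituted carbon at oxygen path lies 2.6 kcal/mol above that of the substituted carbon at carbon path.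

What do the two transition states look like? In each of them the reacting atoms form a ring of five atoms. Bond orders are Wiberg bond orders in the IAO basis and charges are IAO charges, at B3LYP-D3(BJ)/def2-SVP. The transition state is early in both paths. The new bonds are the place to look next. C4-C3 has covered 31% of the way to its product bond order at the transition state of the substituted carbon at oxygen path, and O5-C8 has covered 27% of the way to its product bond order. Turning to the rival path, C4-C8 has covered 26% of the way to its product bond order at the transition state of the substituted carbon at carbon path, and O5-C3 has covered 30% of the way to its product bond order. At the transition state of the substituted carbon at carbon path, O5-C3 and C4-C8 are about equally far along.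

Now the charges. The two paths are about the same in the charge on C4 and the charge on O5, all at the transition state. That leaves the alkyne carbons, whose roles swap between the paths. On the substituted carbon at oxygen path, the alkyne carbon that meets C4 shows a charge of -0.21 e on C3 at the transition state of the substituted carbon at oxygen path, and the one that meets O5 shows a charge of -0.02 e on C8. The same two roles on the substituted carbon at carbon path show a charge of -0.17 e on C8 at the transition state of the substituted carbon at carbon path and a charge of -0.06 e on C3.

Next come the two ring products. The reaction energy in electronic energy between the separate, relaxed molecules of the two sides at ωB97M-V/def2-TZVP//B3LYP-D3(BJ)/def2-SVP in the gas phase on the substituted carbon at carbon path, -59.5 kcal/mol, is lower than that on the substituted carbon at oxygen path, -56.3 kcal/mol.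

For a second pair of barriers, the barrier in electronic energy above the separated molecules at B3LYP-D3(BJ)/def2-SVP in the gas phase on the substituted carbon at carbon path, 4.4 kcal/mol, is lower than that on the substituted carbon at oxygen path, 8.3 kcal/mol.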